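`c1coc(/[CH:1]=[CH:8]/[CH:5]=[CH2:2])c1.C1COC([CH:7]=[O:4])O1`

One group is swapped and nothing else: the 2-furyl group on C1 of the diene `c1coc(/[CH:1]=[CH:8]/[CH:5]=[CH2:2])c1` is replaced by an acetyl group in `CC(=O)/[CH:1]=[CH:8]/[CH:5]=[CH2:2]`. The 2-furyl group joins C1 through a ring carbon next to the ring oxygen, and the acetyl group joins it through its carbonyl carbon. Both dienes meet the same aldehyde, `C1COC([CH:7]=[O:4])O1`, which carries a five-membered ring with two oxygens on C7. The 2-furyl case, as drawn, runs `c1coc(/[CH:1]=[CH:8]/[CH:5]=[CH2:2])c1.C1COC([CH:7]=[O:4])O1>>c1coc([C@@H:1]2[CH:8]=[CH:5][CH2:2][C@@H:7](C3OCCO3)[O:4]2)c1`.

Read the drawing atom by atom. C2, the methylene end of the diene, forms a new bond to the carbonyl carbon C7, and C1 forms a new bond to the carbonyl oxygen O4. A six-membered ring closes, C5-C8 rises to a double bond, and C1-C8, C2-C5 and C7-O4 drop to single bonds. The swapped group therefore sits directly on an atom that gains a bond.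

That leaves three things to ask. How high is the barrier with each group? Does the change stay at the bond on C1, or does it reach C2-C7 at the other end? Where does the step finish?

The level is ωB97M-V/def2-TZVP//B3LYP-D3(BJ)/def2-SVP in the gas phase, the energies are given in electronic energy and a barrier is counted from the separated molecules, unless something else is named. For this swap, the calculation has it that from the 2-furyl member to the acetyl member the barrier in electronic energy above the separated molecules at ωB97M-V/def2-TZVP//B3LYP-D3(BJ)/def2-SVP in the gas phase goes up by 1.9 kcal/mol, from 17.8 kcal/mol to 19.7 kcal/mol.

Now the two transition states. By bond order is meant the Wiberg bond order in the IAO basis, by charge the IAO charge, at B3LYP-D3(BJ)/def2-SVP. The 2-furyl one is exo, with the reacting atoms in a ring of six. The acetyl one is also exo, and its carbonyl group on C1 is s-cis, with its oxygen on the same side of its bond to C1 as the double bond C8-C1.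

The changed group stands on C1. The bond to look at next is C1-O4. C1-O4 at the transition state of the acetyl member, 2.13 Å, is shorter than that bond at the transition state of the 2-furyl member, 2.17 Å. At C1 itself, the carbon carrying the group, the charge on C1 at the transition state of the acetyl member, -0.06 e, is more negative than that at the transition state of the 2-furyl member, -0.02 e. Turning to C2-C7 and the atoms at the other end, the two members are about the same in the C2-C7 distance, the charge on C2, the charge on C7 and the charge on O4, all at the transition state.

Which of the two new bonds has come further in each case? The optimised 2-furyl structure has 1.96 Å for C2-C7 and 2.17 Å for C1-O4 at the transition state of the 2-furyl member, and the acetyl structure has 1.97 Å for C2-C7 and 2.13 Å for C1-O4 at the transition state of the acetyl member. C2-C7 is further along than C1-O4 at the transition state of the 2-furyl member, and at the transition state of the acetyl member, C2-C7 is further along than C1-O4.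

How far along the path does each one stand? The transition state of the 2-furyl member is early, and the transition state of the acetyl member is central.

Where does the step end once the ring is closed? The reaction energy in electronic energy between the separate, relaxed molecules of the two sides at ωB97M-V/def2-TZVP//B3LYP-D3(BJ)/def2-SVP in the gas phase for the acetyl member, -31.1 kcal/mol, is lower than that for the 2-furyl member, -29.2 kcal/mol.

How far does the effect on the barrier hang on the level? The barrier in electronic energy above the separated molecules at B3LYP-D3(BJ)/def2-SVP in the gas phase for the acetyl member, 13.5 kcal/mol, is higher than that for the 2-furyl member, 11.4 kcal/mol.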